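In `C[NH:6][CH:2]=O.N/[CH:1]=[N:5]\O>>C[NH:6][N:5](O)[CH:1](N)[CH:2]=O`, a methyl group and one hydrogen sit on N6, which is joined to C2, and C2 bears the carbonyl oxygen and one hydrogen; in the other molecule C1 bears an amino group and one hydrogen and is double-bonded to N5, which bears a hydroxy group. The bonds that change in this step: a carbon-carbon bond forms, a nitrogen-nitrogen bond forms, a carbon-nitrogen bond breaks and a carbon-nitrogen double bond becomes a single bond; the members of its class, steps that start from two molecules, drawn from a public data set and recomputed here, share this pattern. For the class it counts which bonds change and which of them share an atom, nothing else in the molecules; no member has more than 10 non-hydrogen atoms. The molecule that holds N6 and C2 is an amide of formic acid, and N6-C2 is its amide bond. Its partner is an amidoxime, with C1 as the amidine carbon and N5 as the oxime nitrogen. In this step N6-C2 breaks. C2 forms a new bond to C1, and N6 forms a new bond to N5, while C1-N5 drops to a single bond. The two molecules give one product. At the saddle point C1, C2, N6 and N5 form a ring of four atoms. New in the product is an aldehyde carbon, C2, bonded to C1, which also bears the amino group and one hydrogen, and a hydrazine unit in which N5, bearing the hydroxy group, has single bonds to C1 and N6. The two barriers are taken from the separated molecules; one level serves throughout, B3LYP-D3(BJ)/def2-SVP in the gas phase, for geometries and harmonic frequencies too; in this class two molecules meet at the saddle point. At absolute zero the vibrations still hold energy, the zero-point energy; its change up to the saddle point corrects the electronic barrier. This step has an electronic barrier of 80.3 kcal/mol; with zero-point energy it stands at 81.1 kcal/mol: a correction of +0.8 kcal/mol. 44 steps of the class are counted: their median correction is +0.7 kcal/mol, and four of five run from 0.0 kcal/mol to +1.3 kcal/mol; this step's correction lies inside that range. On a further step of the class add 0.7 kcal/mol to the electronic barrier and keep a margin of 0.7 kcal/mol: that held in at least four of five counted steps. Here: 81.0 kcal/mol by the sum, 81.1 kcal/mol by the calculation: 0.1 kcal/mol apart, inside the margin.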